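At the saddle point of `C=C(C)[C:6]1([OH:2])[O:7][CH:1]1N>>C=C(C)[C:6](=[O:7])[CH:1](N)[OH:2]`, the reacting atoms C1, O2, C6 and O7 form a ring of four atoms, and within that ring the bonds of the step change. In this step a carbon-oxygen bond forms, two carbon-oxygen bonds break and a carbon-oxygen single bond becomes a double bond; the steps of its class, steps that start from one molecule, taken from two public data sets and computed anew, all share this pattern of bonds between the same elements. The sorting looks at the changing bonds and at which of them share an atom, at nothing beyond in the molecule; the members hold up to 10 non-hydrogen atoms. The reactant is an epoxide: C1, C6 and O7 close a three-membered ring, in which O7 bridges the two carbons. C6 bears no hydrogen: outside the ring it carries a hydroxyl group, with O2 as its oxygen, and an isopropenyl group, an alkene carbon with a methyl group and a methylene end. C1 carries an amino group and one hydrogen. C1 and O2 share no bond in the reactant; they are linked through C6 alone. Neither structure bears a formal charge. In the step, C6-O2 breaks and C1-O2 forms, which places the hydroxyl group on the other carbon of the ring. C1-O7 breaks, which opens the epoxide, and C6-O7 rises to a double bond. The product is an open-chain ketone: O7 is the carbonyl oxygen at C6, the carbonyl carbon stands directly on the isopropenyl group, and C1 now bears the hydroxyl group beside its amino group and hydrogen. The two barriers told here count from the minimum at the reactant end of the path; in this class one molecule passes through the saddle point; all at B3LYP-D3(BJ)/def2-SVP, geometries and harmonic frequencies too, as an ideal gas at 298.15 K and 1 atm. To the electronic barrier are added the changes in zero-point energy and thermal enthalpy and the entropy term, which is minus the temperature times the change in entropy. This step's barrier is 21.6 kcal/mol in electronic energy and 20.9 kcal/mol in free energy: a correction of -0.7 kcal/mol. The class is counted over 110 steps: their median correction is -2.1 kcal/mol, and four in five of them fall between -3.4 kcal/mol and -0.9 kcal/mol; the step told here lies over that range. With 2.1 kcal/mol taken off, the electronic barrier met the barrier in free energy within 1.3 kcal/mol in at least four of five counted steps; the same serves for a further step of the class. Checked on this step itself: 19.5 kcal/mol from the rule, 20.9 kcal/mol from the calculation, a distance of 1.4 kcal/mol, outside the margin.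

How often such an estimate holds was counted on some computed cases of the class; for further cases it may hold less often.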